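Start with what the forecaster could see, and what it could not. It had the structures, the bonds that change and the questions being asked; it had no number of the calculation. Here is the reaction as it stood in front of it: `N#C/[CH:5]=[CH:8]/[CH2:7]CO>>N#C[CH:5]1[CH2:8][CH:7]1CO`.

Hold those structures in front of you and follow the atoms one at a time. On the left, C5 carries the cyano group and is doubly bonded to C8. C8 is joined to C7, and C7 carries the hydroxymethyl group and the hydrogen H7. On the right, C5, C8 and C7 make up a three-membered ring, and the former H7 sits on C8. So C7-C5 forms, C8-H7 forms and C7-H7 breaks, while C5-C8 drops to a single bond.

What can you reason from that alone? The forecaster reasoned that the price of the step would be a broken carbon-hydrogen bond and a broken pi bond. It thought the forming bonds would pay back only part of that cost. It also judged the direction to be uphill, since a three-membered ring should lie above its open-chain isomer. The forecaster argued that the product would lose the conjugation between the double bond and the cyano group as well. The barrier should then sit somewhat above that of the parent alkene closing to its ring.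

And the transition state? For an uphill step the forecaster expected it to resemble the product. C7-C5 should be well on its way to forming, and the hydrogen should stand closer to C8 than to C7. The forecaster concluded that the transition state would be late.

Now to the calculation, and to the height of the step. What follows is electronic energy at ωB97M-V/def2-TZVP on geometries from B3LYP-D3(BJ)/def2-SVP in the gas phase wherever nothing else is named, with each barrier counted from the minimum at the reactant end of the path. How high is the climb? With the saddle point and the minima on both sides kept as optimised at B3LYP-D3(BJ)/def2-SVP, the barrier in electronic energy above the minimum at the reactant end of the path in the gas phase comes to 95.6 kcal/mol at B3LYP-D3(BJ)/def2-SVP, 92.0 kcal/mol at M06-2X/def2-TZVP and 91.3 kcal/mol at ωB97M-V/def2-TZVP. The blind forecast of 75.0 kcal/mol for the barrier in electronic energy above the minimum at the reactant end of the path at ωB97M-V/def2-TZVP//B3LYP-D3(BJ)/def2-SVP in the gas phase was 16.3 kcal/mol too low. Between the two ends of the path, the calculation has a 6.5 kcal/mol reaction energy in electronic energy between the minima at the two ends of the path at ωB97M-V/def2-TZVP//B3LYP-D3(BJ)/def2-SVP in the gas phase.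

Next comes the geometry of the saddle point, which carries a single imaginary frequency of 616i cm-1. Let us walk through the three bonds in turn. Begin with the new bond to hydrogen. The path ends with C8-H7 measuring 1.09 Å at the product end of the path. The optimised structure has C8-H7 measuring 1.99 Å at the transition state. The forecast of 1.30 Å for C8-H7 was 0.69 Å too short.

What about the new bond between the two carbons at the ends of the chain? It ends up as C7-C5 measuring 1.52 Å at the product end of the path. Step back along the path and you find C7-C5 measuring 1.85 Å at the transition state. For this distance, the forecast of 2.00 Å for C7-C5 was 0.15 Å too long, which counts as a hit.

The bond that breaks comes next: the path opens with C7-H7 measuring 1.11 Å at the reactant end of the path, then you meet C7-H7 measuring 1.10 Å at the transition state.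

Lengths give you one view of a bond, and bond orders give you another. The bond orders are of Wiberg's kind, in the IAO basis and the charges are IAO charges, at B3LYP-D3(BJ)/def2-SVP. For the two new bonds you find C7-C5 with a bond order of 0.55 at the transition state beside C8-H7 with a bond order of 0.04. The two old bonds show C7-H7 with a bond order of 0.88 and C5-C8 with a bond order of 1.37. How far has each of the three come along its own road? C7-C5 has covered 59% of the way to its product bond order, C8-H7 has covered 4% of the way to its product bond order, and C7-H7 has covered 5% of the way to its product bond order.

The charges come next, and you should read each one beside its partner at the other point of the path. The calculation has -0.07 e on C8 at the reactant end of the path, then -0.34 e on C8 at the transition state. For the carbon bearing the cyano group you read -0.19 e on C5 at the reactant end of the path, then -0.06 e on C5 at the transition state.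

Now turn from how the bonds look to how they move. What stretches in the imaginary mode? Of the stretching of the three forming and breaking bonds in the imaginary mode, C7-C5 makes up 57%, and of the stretching of the three forming and breaking bonds in the imaginary mode, C8-H7 makes up 43%. As for the sequence, along the path C8-H7 lags behind C7-C5, and along the path C7-H7 lags behind C7-C5. The path runs in two stages through a single transition state, with no minimum between them.

That leaves the place of the transition state on the path. On average the three forming and breaking bonds stand at 23% of their change in bond order at the transition state, and the calculation adds a synchronicity of 0.19 at the transition state. The blind forecast that the transition state would be late does not hold: the transition state is early.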